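`CC/[CH:7]=[CH:1]/[CH2:3][S@@:2](C)=[O:4]`

Let us put the structures on the board and look at what they carry. On the left we have a sulfur, S2, drawn as a stereocentre, with a methyl group and a doubly bonded oxygen, O4. The third group on S2 is a methylene carbon, C3. C3 is joined to the alkene carbon C1, and the other alkene carbon, C7, carries an ethyl group. So the oxygen and C7 sit at the two ends of a short chain that runs through S2, C3 and C1. The step as drawn is `CC/[CH:7]=[CH:1]/[CH2:3][S@@:2](C)=[O:4]>>CC[C@@H:7]([CH:1]=[CH2:3])[O:4][S:2]C`.

As drawn, from left to right, this step is a [2,3]-sigmatropic rearrangement of an allylic sulfoxide or selenoxide (the Mislow-Evans type).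

Reading across the arrow, C7-O4 is a new bond and C3-S2 breaks. C1-C3 rises to a double bond, C7-C1 drops to a single bond, and S2-O4 drops to a single bond. On the right, C7 is a stereocentre, with a vinyl group, the ethyl group and the oxygen on it. At the saddle point, the reacting atoms form a ring of five atoms.

What does it cost to reach that saddle point, and what does the step release or demand overall? And how far do those numbers differ from level to level on the same structures? The saddle point and the minima on both sides were optimised at B3LYP-D3(BJ)/def2-SVP, and every other level here is a single point on those geometries.

What follows is electronic energy at B3LYP-D3(BJ)/def2-SVP in the gas phase, with each barrier counted from the reactant at its lowest located minimum, wherever nothing else is named. For this step we find a barrier of 11.4 kcal/mol at B3LYP-D3(BJ)/def2-SVP in the gas phase, in electronic energy, above the reactant at its lowest located minimum. The two ends of the step are separated by a -10.1 kcal/mol reaction energy at B3LYP-D3(BJ)/def2-SVP in the gas phase, in electronic energy, between the reactant and the product, each at its lowest located minimum.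

Now we keep those structures and turn to B3LYP/6-31G(d). The single points give a barrier of 14.7 kcal/mol at B3LYP/6-31G(d)//B3LYP-D3(BJ)/def2-SVP in the gas phase, in electronic energy, above the reactant at its lowest located minimum. For the two ends of the step we now write a -7.9 kcal/mol reaction energy at B3LYP/6-31G(d)//B3LYP-D3(BJ)/def2-SVP in the gas phase, in electronic energy, between the reactant and the product, each at its lowest located minimum. Set against the geometry's own level, from B3LYP-D3(BJ)/def2-SVP to B3LYP/6-31G(d)//B3LYP-D3(BJ)/def2-SVP the barrier, counted from the reactant at its lowest located minimum, rises by 3.3 kcal/mol; both barriers are in electronic energy in the gas phase.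

Next we keep that basis set, change the functional and come to M06-2X/6-31G(d). Here the board gets a barrier of 18.8 kcal/mol at M06-2X/6-31G(d)//B3LYP-D3(BJ)/def2-SVP in the gas phase, in electronic energy, above the reactant at its lowest located minimum. Beside it goes a -11.6 kcal/mol reaction energy at M06-2X/6-31G(d)//B3LYP-D3(BJ)/def2-SVP in the gas phase, in electronic energy, between the reactant and the product, each at its lowest located minimum. Set once more against the geometry's own level, from B3LYP-D3(BJ)/def2-SVP to M06-2X/6-31G(d)//B3LYP-D3(BJ)/def2-SVP the barrier, counted from the reactant at its lowest located minimum, rises by 7.4 kcal/mol; both barriers are in electronic energy in the gas phase. Outside that comparison, ωB97M-V/def2-TZVP, which benchmarks usually find more accurate, gives this step a barrier of 24.5 kcal/mol and a reaction energy of +0.3 kcal/mol on the same geometries. In solution an allylic sulfoxide is as a rule more stable than its sulfenate, so that rearrangement usually runs slightly uphill.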